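I start with what is drawn. One molecule is `Cl[C:6]#[N+:1][O-:5]`. Its three reacting atoms form a chain. C6 carries the chlorine, N1 stands in the middle with a formal plus charge, and O5 is the end with a formal minus charge. The other molecule is `N#CCOC(=O)[CH:7]=[CH2:3]`. Its double bond joins C7 and C3. C7 carries the ester group. C3 is a bare methylene end. The cyano group sits at the other end of the ester, and its atoms are not among the reacting atoms.

Now, what must happen? The chain has two ends, C6 and O5. The double bond has two carbons. Two new bonds must form, one from each end of the chain, and a five-membered ring must close. I can pair the ends in two ways, so I take the two ways in turn.

On the substituted carbon at oxygen path, C6-C3 forms and O5-C7 forms: `Cl[C:6]#[N+:1][O-:5].N#CCOC(=O)[CH:7]=[CH2:3]>>N#CCOC(=O)[C@H:7]1[O:5][N:1]=[C:6](Cl)[CH2:3]1`. The product is `N#CCOC(=O)[C@@H:7]1[CH2:3][C:6](Cl)=[N:1][O:5]1`, with the ester group on the ring carbon bonded to O5. On the substituted carbon at carbon path, C6-C7 forms and O5-C3 forms: `Cl[C:6]#[N+:1][O-:5].N#CCOC(=O)[CH:7]=[CH2:3]>>N#CCOC(=O)[C@@H:7]1[C:6](Cl)=[N:1][O:5][CH2:3]1`. The product is `N#CCOC(=O)[C@H:7]1[CH2:3][O:5][N:1]=[C:6]1Cl`, with the ester group on the ring carbon next to the carbon that bears the chlorine. In both, C3-C7 drops to a single bond and C6-N1 drops to a double bond.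

Which way should the pair go, judged from the structures alone? The forecaster reasoned that the ester group would make C7 the tight spot. It thought that the slim oxygen end would suit that carbon better than the end with the chlorine. The forecaster argued that the ester group would pull density out of the alkene. It reasoned that C3 would then have the larger orbital coefficient and would take the bond from C6. It expected that O5 would close onto C7, on the mistaken premise that the carbonyl would stabilise positive character there, when an ester carbonyl in fact destabilises it. The forecaster judged that both effects would point the same way. The forecaster expected that the substituted carbon at oxygen path would have the lower barrier.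

The level is ωB97M-V/def2-TZVP//B3LYP-D3(BJ)/def2-SVP in the gas phase and the energies are given in electronic energy, unless something else is named; a barrier is counted from the separated molecules. As to the two barriers, the blind forecast that the substituted carbon at oxygen path would have the lower barrier does not hold: the barrier in electronic energy above the separated molecules at ωB97M-V/def2-TZVP//B3LYP-D3(BJ)/def2-SVP in the gas phase on the substituted carbon at carbon path, 6.5 kcal/mol, and that on the substituted carbon at oxygen path, 5.8 kcal/mol, are about the same.

I go to the transition states now. On each path the reacting atoms form a ring of five atoms, and the ester carbonyl group is s-cis to the reacting double bond. What do the two forming bonds look like there? The optimised structure has C6-C3 at 2.24 Å and O5-C7 at 2.47 Å at the transition state of the substituted carbon at oxygen path. Its rival has C6-C7 at 2.32 Å and O5-C3 at 2.23 Å at the transition state of the substituted carbon at carbon path.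

I commit on the barriers before going on. The barrier in electronic energy above the separated molecules at ωB97M-V/def2-TZVP//B3LYP-D3(BJ)/def2-SVP in the gas phase of the substituted carbon at oxygen path and that of the substituted carbon at carbon path lie 0.7 kcal/mol apart, which counts as about the same. The substituted carbon at oxygen path and the substituted carbon at carbon path lie too close to name a winner.

What can I say about the two saddle points themselves? I need the convention for that. By bond order is meant the Wiberg bond order in the IAO basis, by charge the IAO charge, at B3LYP-D3(BJ)/def2-SVP. How far have the bonds come? The transition state is early in both paths. Next comes the balance of the two forming bonds. O5-C3 and C6-C7 are about equally far along at the transition state of the substituted carbon at carbon path.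

Now the atoms of the chain. The two paths are about the same in the charge on C6 and the charge on O5, all at the transition state. I turn to the two carbons of the old double bond. In each pair I take the carbon receiving the bond from C6, and then the carbon receiving the bond from O5. One path shows -0.25 e on C3 at the transition state of the substituted carbon at oxygen path and -0.17 e on C7. The other shows -0.22 e on C7 at the transition state of the substituted carbon at carbon path and -0.20 e on C3.

Then I go on to the two finished rings. The reaction energy in electronic energy between the separate, relaxed molecules of the two sides at ωB97M-V/def2-TZVP//B3LYP-D3(BJ)/def2-SVP in the gas phase on the substituted carbon at carbon path, -55.6 kcal/mol, is higher than that on the substituted carbon at oxygen path, -56.9 kcal/mol. One more pair of barriers is left to set side by side. The barrier in electronic energy above the separated molecules at B3LYP-D3(BJ)/def2-SVP in the gas phase on the substituted carbon at carbon path, 1.4 kcal/mol, and that on the substituted carbon at oxygen path, 1.0 kcal/mol, are about the same.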